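Start with what you can read off the drawing. In `COC[C@H:4]1[CH:5]=[CH:9][CH2:3][O:8][C:2]1=O` you have a six-membered ring with an ester group built into it. Walk around the ring. The carbonyl carbon C2 carries its oxygen outside the ring and is bonded to the ring oxygen O8 on one side and to C4 on the other. C4 bears the methoxymethyl group and stands next to the ring double bond C5-C9. C3 is a methylene carbon between C9 and O8.

What has to happen to reach `[CH2:3]=[CH:9]/[CH:5]=[CH:4]/COC` and `O=[C:2]=[O:8]`? Two ring bonds break, C4-C2 and C3-O8. C5-C9 drops to a single bond, while C4-C5 and C9-C3 each rise to a double bond. O8-C2 rises to a double bond as well, and that gives you carbon dioxide. The four carbons left behind form the diene, with the methoxymethyl group still on C4.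

Now take the view of a forecaster with the structures alone in hand. The forecaster reasoned that six electrons would move around the ring, so it expected a single concerted transition state and no intermediate. It reasoned that the two breaking bonds would differ. Stretching C3-O8 should be stabilised at both ends: the oxygen end would begin to look like carbon dioxide, and the allylic carbon end would delocalise onto C5. C4-C2 should get less assistance until the diene had started to form, so the forecaster expected the carbon-oxygen bond to lead and the carbon-carbon bond to lag. It thought that the new carbon-oxygen double bond and the conjugated diene would pay for the two broken single bonds, so it expected the loss of carbon dioxide to be roughly thermoneutral and the transition state to sit near the middle of the path. From cycloreversions of this kind the forecaster guessed a barrier height as well.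

Now follow the path. Energies are given in electronic energy at B3LYP-D3(BJ)/def2-SVP in the gas phase, unless something else is named, and a barrier is counted from the minimum at the reactant end of the path. By bond order is meant the Wiberg bond order in the IAO basis. Keep your eye on the two ring bonds that must break: at 3% of the stretch of the path in which the bonds change the electronic energy at B3LYP-D3(BJ)/def2-SVP in the gas phase is 10.2 kcal/mol above the minimum at the reactant end of the path, with C4-C2 at 1.55 Å (bond order 0.92), C3-O8 at 1.63 Å (0.84).

Where does the top of the climb lie? The transition state comes at 49% of the stretch of the path in which the bonds change. The blind forecast that the transition state would be central holds: judged by how far the bond changes have come, the transition state is central.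

How high is that top? The calculation gives a barrier in electronic energy above the minimum at the reactant end of the path at B3LYP-D3(BJ)/def2-SVP in the gas phase that comes to 36.5 kcal/mol. Right beside it stands a barrier in electronic energy above the minimum at the reactant end of the path at ωB97M-V/def2-TZVP//B3LYP-D3(BJ)/def2-SVP in the gas phase that comes to 42.3 kcal/mol. The blind forecast of 36.0 kcal/mol for the barrier in electronic energy above the minimum at the reactant end of the path at B3LYP-D3(BJ)/def2-SVP in the gas phase was 0.5 kcal/mol too low, which counts as a hit.

Do the two breaking bonds change together or one after the other? C3-O8 reaches half of its change at 39% of the stretch of the path in which the bonds change, and C4-C2 reaches half of its change at 56% of that stretch. C3-O8 is further along than C4-C2 at the transition state. As to the sequence, the blind forecast that C3-O8 would change before C4-C2 along the path holds: along the path C4-C2 lags behind C3-O8. For the overall shape of the path, the forecast that the path would run in one stage holds: along the path the bonds change in one stage.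

Look once more at the same two bonds: at 98% of the stretch of the path in which the bonds change the electronic energy at B3LYP-D3(BJ)/def2-SVP in the gas phase is 14.1 kcal/mol above the minimum at the reactant end of the path, with C4-C2 at 2.36 Å (bond order 0.08), C3-O8 at 2.49 Å (0.02).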